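Start with the ring as drawn. The reactant `O=[c:3]1[o:9][c:2](-c2ccncc2)[n:8][s:1]1` is a five-membered ring of sulfur, nitrogen, oxygen and two carbons. C3 stands between S1 and O9 and carries the exocyclic carbonyl oxygen. C2 stands between O9 and N8 and carries the pyridine ring. S1 and N8 are bonded to each other and bear no substituent. In this step C2-O9 breaks and S1-C3 breaks, and the ring comes apart into two molecules. One is carbon dioxide, `O=[C:3]=[O:9]`, which holds C3 and O9. The other is `[S-:1][N+:8]#[C:2]c1ccncc1`, in which C2 and N8 are joined by a triple bond and S1 is bonded to N8, with a positive formal charge on N8 and a negative one on S1.

A sceptic asks what the phrase "the barrier of this step" actually refers to. How high is the saddle point? Counted from what? And does the figure stay put when the method changes while the structures remain as they are? Each of these has to be answered before one number is quoted.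

One convention comes ahead of any energy: what follows is electronic energy at ωB97M-V/def2-TZVP on geometries from B3LYP-D3(BJ)/def2-SVP in the gas phase wherever nothing else is named, with each barrier counted from the reactant at its lowest located minimum. On that footing the calculation yields a barrier in electronic energy above the reactant at its lowest located minimum at ωB97M-V/def2-TZVP//B3LYP-D3(BJ)/def2-SVP in the gas phase that comes to 43.1 kcal/mol.

What about the starting point? One molecule enters this step, and the count can also begin at the minimum reached at the reactant end of the path. Counted from that point, the path has a barrier in electronic energy above the minimum at the reactant end of the path at ωB97M-V/def2-TZVP//B3LYP-D3(BJ)/def2-SVP in the gas phase that comes to 43.1 kcal/mol.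

Now the method. What do the same structures give when the energy is taken from other levels? Keeping the structures of the saddle point and of the minima on both sides as B3LYP-D3(BJ)/def2-SVP gave them, the barrier in electronic energy above the reactant at its lowest located minimum in the gas phase is 34.8 kcal/mol at B3LYP-D3(BJ)/def2-SVP, 34.4 kcal/mol at B3LYP-D3(BJ)/def2-TZVP, 42.7 kcal/mol at M06-2X/6-31G(d), 41.9 kcal/mol at ωB97X-D/def2-SVP and 43.1 kcal/mol at ωB97M-V/def2-TZVP.

Each of these still has to be set against the level that supplied the geometry. Within that same family, going from B3LYP-D3(BJ)/def2-SVP to B3LYP-D3(BJ)/def2-TZVP//B3LYP-D3(BJ)/def2-SVP, in electronic energy in the gas phase, moves the barrier, counted from the reactant at its lowest located minimum, by 0.4 kcal/mol, which counts as about the same. Turning to a different method, going from B3LYP-D3(BJ)/def2-SVP to M06-2X/6-31G(d)//B3LYP-D3(BJ)/def2-SVP, in electronic energy in the gas phase, raises the barrier, counted from the reactant at its lowest located minimum, by 7.9 kcal/mol. The remaining comparison of this kind is this one: going from B3LYP-D3(BJ)/def2-SVP to ωB97X-D/def2-SVP//B3LYP-D3(BJ)/def2-SVP, in electronic energy in the gas phase, raises the barrier, counted from the reactant at its lowest located minimum, by 7.1 kcal/mol.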